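`[CuH:3]<-1<-2(<-[CH2:4]=[CH:2]1CN(c1ccncc1)n1cccc1)<-[P](CCC[P]2(C)C)(C)C`

Same on each side of this step: the chelate ring on Cu3, with its pair of phosphorus atoms, and the side chain on C2, which ends in a nitrogen carrying an aromatic six-membered ring with one nitrogen and an aromatic five-membered ring with one nitrogen. The second of those rings is attached through its own nitrogen. Here is the step, from a copper hydride holding an alkene side-on to a copper alkyl: `[CuH:3]<-1<-2(<-[CH2:4]=[CH:2]1CN(c1ccncc1)n1cccc1)<-[P](CCC[P]2(C)C)(C)C>>[Cu:3]<-1([CH2:4][CH2:2]CN(c2ccncc2)n2cccc2)<-[P](C)(C)CCC[P]1(C)C`. The change drawn is an insertion of an alkene into a copper-hydrogen bond that leaves copper on the end carbon. At the start Cu3 carries bis(dimethylphosphino)propane. H3 also sits on the metal at the start, and C2 and C4 together make up the side-on hold. On the other side, Cu3 holds C4 as an alkyl carbon, and C2 carries the former H3, C4 and the side chain. By the drawing, C2-H3 forms, and Cu3-H3 and Cu3-C2 break. The coordinates and energies were taken from the neural network potential OrbMol v2; the potential was trained to reproduce ωB97M-V/def2-TZVPD, and geometries and energies carry a correction from a small network, which learned at that level from related steps but from none that leave copper on the end carbon.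

Now what the drawing leaves open. Which carbon takes H3? The direction of addition was set by the drawing and not found by the calculation, and the direction that puts Cu3 on C2 is not told here. Does anything else in the molecule compete with the alkene? No other reactive group of the molecule was tested. Which spin state applies? All three points were computed with paired spins, as a singlet. And what about the steps around this one?

Only this one step of the cycle was computed.

On to the shape. Does Cu3 let go of H3 early? Cu3-H3 is 1.60 Å in the first minimum and 1.63 Å in the transition structure. Does Cu3 keep its grip on C2 on the way up? Cu3-C2 passes from 2.19 Å in the first minimum to 2.11 Å at the saddle point. How far has the alkene bond stretched? In the first minimum C2-C4 is 1.36 Å, at the transition state 1.41 Å. How far along is the new bond? C2-H3 is 1.66 Å at the saddle point. That leaves the second minimum. No bond lengths are given for the end, as too few were checked.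

Last, the energies. Gas-phase electronic energy is meant, counted from the starting minimum. The path goes over a saddle point 10.2 kcal/mol above the start. The path began from a single initial conformer. Where does the step land? Counted from the start, the final form is 17.5 kcal/mol lower. One caveat to keep beside these values: zero-point energy is missing from the electronic energies, while a hydrogen moves in this step.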